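Two bonds change in `c1cncc(-c2ccc[c:6]([N+:5]#[C-:9])c2)c1>>c1cncc(-c2ccc[c:6]([C:9]#[N:5])c2)c1`: C6-C9 forms and C6-N5 breaks. The step drawn here, read from left to right, is a rearrangement of an isocyanide to a nitrile. The reactant is a biaryl built from a benzene ring and a pyridine ring, joined by one carbon-carbon single bond that starts at the third position of the pyridine, counted from its ring nitrogen. On the benzene ring, the isocyano group stands meta to that link, on the ring carbon C6. C6 carries no hydrogen, and each of its two ring neighbours carries one; one of these neighbours lies between C6 and the carbon that bears the pyridine ring. Within the isocyano group, N5 is the atom attached to the ring. It bears a formal positive charge and is triply bonded to C9, the terminal carbon, which bears a formal negative charge and has no other neighbour. The product is a nitrile with a cyano group on C6. In this group C9 is the atom attached to the ring, bonded to C6 and triply bonded to N5, and N5 is the terminal atom. Neither C9 nor N5 bears a formal charge in the product. One set of geometries, optimised at B3LYP-D3(BJ)/def2-SVP, serves both levels; electronic energies in the gas phase are used throughout; each reaction energy is taken between the reactant and the product, each at its lowest located minimum. The reaction energy of this step is -19.2 kcal/mol at B3LYP-D3(BJ)/def2-SVP, -20.8 kcal/mol at B3LYP-D3(BJ)/def2-TZVP: a shift of -1.6 kcal/mol. In this class, with 192 steps counted, the shift has its median at -1.6 kcal/mol; -1.7 kcal/mol to -1.3 kcal/mol holds eight of ten; this step, one of those counted, lies inside that span. With a further step of this class in hand, the reaction energy at B3LYP-D3(BJ)/def2-TZVP is estimated as the one at B3LYP-D3(BJ)/def2-SVP less 1.6 kcal/mol, give or take 0.3 kcal/mol, as far as that span reaches from the median; such a margin covers the move from one level to the other and says nothing of the error left at the second. On this step -19.2 kcal/mol less 1.6 kcal/mol gives -20.8 kcal/mol, which is the value computed at B3LYP-D3(BJ)/def2-TZVP to the tenth.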